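`COC(=O)[C:2](S(C)(=O)=O)=[N+:3]=[N-:9].FC(F)(F)C[C:8]#[CH:7]`

Which number is the barrier of this step, when I find several quoted for the same saddle point?

Start with the ring of five reacting atoms, C2, N3, N9, C8 and C7, in the reaction as drawn: `COC(=O)[C:2](S(C)(=O)=O)=[N+:3]=[N-:9].FC(F)(F)C[C:8]#[CH:7]>>COC(=O)[C@@:2]1(S(C)(=O)=O)[N:3]=[N:9][C:8](CC(F)(F)F)=[CH:7]1`. As drawn, from left to right, this step is a 1,3-dipolar cycloaddition of a diazo compound to an alkyne. C2 is the carbon of the diazo unit, and it carries the ester group and the methylsulfonyl group. C7 is the alkyne carbon with the hydrogen, and C8 is the alkyne carbon with the trifluoroethyl group. Two new bonds form, C2-C7 and N9-C8, and these close the ring. C2-N3 drops to a single bond, and C7-C8 goes from a triple bond to a double bond.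

Between the two separate molecules and this ring lies one saddle point. How high does it stand? And what becomes of that height as each new term enters the energy? The structure stays the same throughout this answer; what changes is what we count in its energy.

Let us fix the terms first. What follows is electronic energy at ωB97M-V/def2-TZVP on geometries from B3LYP-D3(BJ)/def2-SVP in the gas phase wherever nothing else is named, with each barrier counted from the separated molecules. On that footing, the step has a barrier of 20.3 kcal/mol in electronic energy above the separated molecules at ωB97M-V/def2-TZVP//B3LYP-D3(BJ)/def2-SVP in the gas phase.

Now take one term at a time. Zero-point energy is the vibrational energy that a molecule retains even in its lowest vibrational state. With that term in place, the step has a barrier of 20.8 kcal/mol in electronic energy with zero-point energy above the separated molecules at ωB97M-V/def2-TZVP//B3LYP-D3(BJ)/def2-SVP in the gas phase. Put as a shift, going from electronic energy to electronic energy with zero-point energy at B3LYP-D3(BJ)/def2-SVP in the gas phase moves the barrier, counted from the separated molecules, by 0.5 kcal/mol, which counts as about the same.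

Enthalpy is the next term. Here the step has a barrier of 20.6 kcal/mol in enthalpy above the separated molecules at ωB97M-V/def2-TZVP//B3LYP-D3(BJ)/def2-SVP in the gas phase.

Free energy comes after that, first with the harmonic treatment. The calculation gives a barrier of 33.0 kcal/mol in free energy (harmonic, 1 atm) above the separated molecules at ωB97M-V/def2-TZVP//B3LYP-D3(BJ)/def2-SVP in the gas phase. Put as a shift, going from electronic energy to free energy (harmonic, 1 atm) at B3LYP-D3(BJ)/def2-SVP in the gas phase raises the barrier, counted from the separated molecules, by 12.7 kcal/mol.

The low modes are the next choice. Their separate treatment brings a barrier of 34.7 kcal/mol in free energy (low modes after Grimme, 1 atm) above the separated molecules at ωB97M-V/def2-TZVP//B3LYP-D3(BJ)/def2-SVP in the gas phase.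

The standard state is the final choice. With the harmonic treatment, the step has a barrier of 31.1 kcal/mol in free energy (harmonic, 1 M) above the separated molecules at ωB97M-V/def2-TZVP//B3LYP-D3(BJ)/def2-SVP in the gas phase. With the separate treatment of the low modes, the step has a barrier of 32.8 kcal/mol in free energy (low modes after Grimme, 1 M) above the separated molecules at ωB97M-V/def2-TZVP//B3LYP-D3(BJ)/def2-SVP in the gas phase.

Now for where the step leads, the closed ring. The step has a reaction energy in electronic energy between the minima at the two ends of the path at ωB97M-V/def2-TZVP//B3LYP-D3(BJ)/def2-SVP in the gas phase that comes to -38.9 kcal/mol. It also has a reaction energy in electronic energy between the minima at the two ends of the path at B3LYP-D3(BJ)/def2-SVP in the gas phase that comes to -37.6 kcal/mol.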